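What can be read off the drawings before any number is asked for? The amine partner `CO[NH2:1]` carries on N1 a methoxy group through its oxygen, one hydrogen that stays, and the hydrogen H1 that leaves. The other partner, `[N:3]#[N:6]`, is nothing but N3 and N6 joined by a triple bond, with no group on either atom. In the product `CO[NH:1]/[N:6]=[N:3]\[H]` N1 is attached to N6 and the former H1 sits on N3. The bond N1-N6 forms, N3-H1 forms, N1-H1 breaks. The reacting atoms N1, H1, N3 and N6 close a ring of four atoms at the transition state.

What would one expect from these structures alone? The forecaster reasoned that the triple bond is very strong and offers the lone pair on N1 almost nothing to donate into. It reasoned that the new bonds should fail to repay what the triple bond gives up, so the transition state was expected to lie late. The forecaster thought that N3 could only take up H1 once the triple bond had been bent and partly broken, so N1-H1 should change before N3-H1. The forecaster argued that so stiff a partner would leave no resting point for a partly formed adduct, so the path should run in one stage. The barrier was expected to be very high.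

Two conventions have to be known before any of this can be tested. On energies: energies are given in electronic energy at B3LYP-D3(BJ)/def2-SVP in the gas phase, unless something else is named, and a barrier is counted from the complex of the two partners. On the bonds: the bond orders are of Wiberg's kind, in the IAO basis and the charges are IAO charges.

Where does the top of the path stand, and what do the three bonds of the ring look like there? The thing to inspect is on which nitrogen H1 sits and how close N1 has come to N6: at 27% of the stretch of the path in which the bonds change the electronic energy at B3LYP-D3(BJ)/def2-SVP in the gas phase is 82.2 kcal/mol above the complex of the two partners, with N3-H1 at 1.14 Å (bond order 0.66), N1-N6 at 2.04 Å (0.53), N1-H1 at 1.70 Å (0.24). How high is that, stated as a barrier? The calculation gives a barrier of 82.2 kcal/mol in electronic energy above the complex of the two partners at B3LYP-D3(BJ)/def2-SVP in the gas phase. A second level on the same geometry yields a barrier of 94.6 kcal/mol in electronic energy above the complex of the two partners at ωB97M-V/def2-TZVP//B3LYP-D3(BJ)/def2-SVP in the gas phase. Against that height, the blind forecast of 72.0 kcal/mol for the barrier in electronic energy above the complex of the two partners at B3LYP-D3(BJ)/def2-SVP in the gas phase came out 10.2 kcal/mol too low.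

Does the hydrogen let go of one nitrogen and only then take hold of the other? The blind forecast that N1-H1 would change before N3-H1 along the path does not hold: along the path N1-H1 and N3-H1 change together. And the place of the saddle point, judged by the bonds? The forecast that the transition state would be late holds: judged by how far the bond changes have come, the transition state is late.

Is there any pause on the way across? On the course of the path, the forecast that the path would run in one stage holds: along the path the bonds change in one stage.

What remains to be checked is the product end, where the question is what has become of the link from N1 to N6 and where the energy stands: at 99% of the stretch of the path in which the bonds change the electronic energy at B3LYP-D3(BJ)/def2-SVP in the gas phase is 62.0 kcal/mol above the complex of the two partners, with N3-H1 at 1.05 Å (bond order 0.89), N1-N6 at 1.42 Å (1.04), N1-H1 at 2.18 Å (0.02).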